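`C[C:9](=O)[O:3]/[CH:8]=[N:1]/c1ccc([N+](=O)[O-])cc1`

The bonds to be made and broken all meet at C9, one to N1 and one to O3, in this reaction: `C[C:9](=O)[O:3]/[CH:8]=[N:1]/c1ccc([N+](=O)[O-])cc1>>C[C:9](=O)[N:1](c1ccc([N+](=O)[O-])cc1)[CH:8]=[O:3]`. The step drawn here, read from left to right, is a Mumm rearrangement.

The left-hand molecule is an open chain. An acetyl group, with C9 as its carbonyl carbon and a methyl group on C9, is attached through O3 to C8. C8 carries one hydrogen and is joined by a double bond to N1, and N1 carries a para-nitrophenyl ring. The right-hand molecule is an imide, an isomer of the left-hand one, in which an acetyl group and a formyl group both stand on N1.

New on the product side is the N1-C9 bond, which forms between the nitrogen and the acetyl carbon. Gone is the O3-C9 bond, which breaks, and it leaves O3 attached to C8 alone. The drawing also changes the two bonds at C8: C8-O3 rises to a double bond, and C8-N1 drops to a single bond. The carbon that was doubly bonded to nitrogen on the left is the formyl carbon on the right, and O3 is its carbonyl oxygen. N1 has two neighbours on the left and three on the right, while O3 has two on the left and one on the right. The acetyl group leaves one end of the oxygen-carbon-nitrogen chain, O3, and ends at the other, N1, with C8 lying between them.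

Throughout this class one molecule becomes another; the geometries, the harmonic frequencies and the energies all come from one level, B3LYP-D3(BJ)/def2-SVP in the gas phase; for both reaction energies the reactant side's energy is taken off the product side's: a difference between the reactant and the product, each at its lowest located minimum. This step has an electronic reaction energy of -11.3 kcal/mol; with zero-point energy it stands at -11.1 kcal/mol: a correction of +0.2 kcal/mol. With the count of molecules unchanged no vibration is won from free motion or lost to it; each vibration holds zero-point energy even at absolute zero, and the correction comes from how stiff the vibrations are on either side. Across all classes, over 14,077 computed steps in which one molecule becomes another (none larger than 26 non-hydrogen atoms), 0.0 kcal/mol is the median correction, and from -0.9 kcal/mol to +1.8 kcal/mol lie four in five; a step of an unknown class can go by its electronic reaction energy alone, give or take 1.8 kcal/mol. Set apart as this class, 147 counted steps show a median correction of +0.9 kcal/mol, with +0.4 kcal/mol to +1.1 kcal/mol for four in five; this step's own correction lies under that range. For a further step of the class: add 0.9 kcal/mol to its electronic reaction energy to obtain the one with zero-point energy; margin 0.5 kcal/mol (how far that range reaches from its median); a margin here is on the correction alone, not on the reaction energy's own accuracy. Worked on this step, the rule by the count of molecules keeps -11.3 kcal/mol; computed: -11.1 kcal/mol; 0.2 kcal/mol apart, inside the count's margin of 1.8 kcal/mol. By the class's median, -11.3 kcal/mol plus 0.9 kcal/mol, the estimate for this step is -10.4 kcal/mol: a gap of 0.7 kcal/mol to the computed -11.1 kcal/mol, outside the class's margin of 0.5 kcal/mol; on this step the rule by the count of molecules is the closer of the two.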